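Question: in the step `O=[c:7]1[o:1][n:9][c:5](-[c:3]2ccc(C3CC3)s2)[o:6]1>>O=[C:7]=[O:1].c1c[c:3]([N:9]=[C:5]=[O:6])sc1C1CC1`, which bonds change, how far have they come at the transition state, and how high is the barrier?

The forecaster reasoned that N9-O1 should be the weakest link of the reactant because bonds between two electronegative atoms with lone pairs are fragile.

The step drawn here, read from left to right, is a loss of carbon dioxide from a dioxazolone to an isocyanate (the Lossen type).

As drawn, the reactant holds a five-membered ring of C7, O1, N9, C5 and O6, with a carbonyl oxygen on C7 and a thiophene ring joined through C3 to C5. The thiophene ring also carries a cyclopropyl group. One bond forms, C3-N9, and three break: C3-C5, N9-O1 and C7-O6. C7 departs with O1 and the carbonyl oxygen as carbon dioxide, and O1-C7 rises to a double bond there. N9, C5 and O6 stay on C3 as the isocyanate, and C5-O6 rises to a double bond.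

The forecaster expected the cleavage of N9-O1 to be eased by the carbon-nitrogen double bond of the isocyanate, which it mistakenly took to be developing, though C5-N9 is already double in the dioxazolone. It concluded that N9-O1 should be the most advanced of the breaking bonds at the transition state. The forecaster expected C7-O6 to trail N9-O1 somewhat, stretched yet not severed. It reasoned that the second carbon-oxygen double bond of carbon dioxide would compensate for that rupture. The migration of C3 to N9 should be the least developed change, with the thiophene ring only starting to bridge C5 and N9. The forecaster reasoned that two very stable cumulated products would supply a large driving force. It concluded that the transition state should sit central overall. The forecaster argued that the thiophene ring should migrate readily to electron-deficient nitrogen because it would donate density into the forming bond. It expected this to lower the barrier compared with a simple alkyl migrator.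

Now to the calculation, beginning with the saddle point itself. The path runs in one stage, and the saddle point carries a single imaginary frequency of 434i cm-1. Of the stretching of the four forming and breaking bonds in the imaginary mode, N9-O1 makes up 42%, and of the stretching of the four forming and breaking bonds in the imaginary mode, C7-O6 makes up 37%. Of the stretching of the four forming and breaking bonds in the imaginary mode, C3-N9 makes up 20%, and of the stretching of the four forming and breaking bonds in the imaginary mode, C3-C5 makes up 0%.

The ring of the reactant has N9-O1 at 1.41 Å at the reactant end of the path, and the optimised saddle point has N9-O1 at 1.96 Å at the transition state. The forecast of 1.95 Å for N9-O1 is 0.01 Å shorter than the calculated value and counts as a hit.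

The carbon-oxygen bond on the other side of the ring shows C7-O6 at 1.38 Å at the reactant end of the path and then C7-O6 at 2.00 Å at the transition state. The forecast of 1.80 Å for C7-O6 is 0.20 Å shorter than the calculated value.

The bond that C3 gives up shows C3-C5 at 1.44 Å at the reactant end of the path and then C3-C5 at 1.49 Å at the transition state. For the new bond the computed saddle point has C3-N9 at 2.10 Å, and the isocyanate has C3-N9 at 1.37 Å at the product end of the path.

By bond order is meant the Wiberg bond order in the IAO basis, by charge the IAO charge, at B3LYP-D3(BJ)/def2-SVP. The two ring bonds to oxygen show an N9-O1 bond order of 0.34 at the transition state and a C7-O6 bond order of 0.27. The two bonds at C3 show a C3-N9 bond order of 0.22 and a C3-C5 bond order of 0.91. The two bonds that end up double show a C5-O6 bond order of 1.45 and an O1-C7 bond order of 1.64.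

O1, bound for carbon dioxide, carries -0.21 e on O1 at the reactant end of the path and then -0.33 e on O1 at the transition state. O6, which stays in the isocyanate, carries -0.30 e on O6 at the reactant end of the path and then -0.45 e on O6 at the transition state.

N9-O1 stands at 66% of its change in bond order, and C7-O6 stands at 72% of its change in bond order. By this measure, the forecast that N9-O1 would be the most advanced breaking bond, with C7-O6 trailing it, does not hold. C3-N9 stands at 18% of its change in bond order, and C3-C5 stands at 18% of its change in bond order. As to the sequence, along the path C7-O6 and N9-O1 change together, and along the path C3-N9 lags behind N9-O1. On average the four forming and breaking bonds stand at 44% of their change in bond order at the transition state, with a synchronicity of 0.61 at the transition state. The blind forecast that the transition state would be central holds: the transition state is central.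

Energies remain. The level is ωB97M-V/def2-TZVP//B3LYP-D3(BJ)/def2-SVP in the gas phase, the energies are given in electronic energy and a barrier is counted from the reactant at its lowest located minimum, unless something else is named. The step as a whole comes to a -34.9 kcal/mol reaction energy at ωB97M-V/def2-TZVP//B3LYP-D3(BJ)/def2-SVP in the gas phase, in electronic energy, between the separate, relaxed molecules of the two sides. The climb itself comes out as a barrier of 43.7 kcal/mol at ωB97M-V/def2-TZVP//B3LYP-D3(BJ)/def2-SVP in the gas phase, in electronic energy, above the reactant at its lowest located minimum. The blind forecast of 31.0 kcal/mol for the barrier in electronic energy above the reactant at its lowest located minimum at ωB97M-V/def2-TZVP//B3LYP-D3(BJ)/def2-SVP in the gas phase lies 12.7 kcal/mol under the calculated value.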